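Notes to self, starting from the drawing. In `C[Si](C)(C)[C:8](C)=[N+:9]=[N-:5]` the carbon C8 bears a trimethylsilyl group and a methyl group and carries no hydrogen. C8 is joined to the chain N9 and N5, with a plus charge drawn on the inner nitrogen N9 and a minus charge on the terminal nitrogen N5. In the alkyne `Br[C:1]#[CH:3]` the two reacting carbons are C1, which bears bromine, and C3, which bears one hydrogen. The whole step as drawn: `C[Si](C)(C)[C:8](C)=[N+:9]=[N-:5].Br[C:1]#[CH:3]>>C[Si](C)(C)[C@:8]1(C)[N:9]=[N:5][CH:3]=[C:1]1Br`. As drawn, from left to right, this step is a 1,3-dipolar cycloaddition of a diazo compound to an alkyne.

The two ends of the diazo unit are C8 and N5, and each one pairs with one alkyne carbon. The pairing matters here: C8, the carbon with the silyl group, bonds to the bromine-bearing carbon C1, and the terminal nitrogen N5 bonds to the hydrogen-bearing carbon C3. Two new bonds form in this step, C8-C1 and N5-C3. C8-N9 drops to a single bond, and C1-C3 drops from a triple to a double bond. N9-N5 is drawn as a double bond on both sides of the arrow. No atom is lost, and both nitrogens stay in the molecule. The bonds to silicon, methyl, bromine and the alkyne hydrogen are untouched. At the saddle point the reacting atoms form a ring of five atoms.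

New in the product is a five-membered ring with no formal charges. C8 now bears four different groups and is drawn with a defined configuration: silyl, methyl, N9 and C1.

On geometries from B3LYP-D3(BJ)/def2-SVP throughout: electronic energies in the gas phase, with barriers from the separated molecules. At M06-2X/def2-TZVP this step's barrier is 14.9 kcal/mol, at ωB97M-V/def2-TZVP 13.2 kcal/mol: a move by -1.7 kcal/mol. Over 226 steps of the class, computed alike, that change has a median of -1.9 kcal/mol; its middle eight tenths run from -2.4 kcal/mol to -1.4 kcal/mol: this step lies inside that span. For a next step of this class computed alike: add the class's median to the barrier at M06-2X/def2-TZVP and allow for 0.5 kcal/mol: so near the sum came to the barrier at ωB97M-V/def2-TZVP in eight of ten or more of these steps. For this step too the sum came within the allowance: 13.0 kcal/mol, 0.2 kcal/mol from its barrier at ωB97M-V/def2-TZVP.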